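What does the barrier of this step come to in two kinds of calculation, and what do I allow for on a next step of the same class?

Start with the groups at the reacting atoms, in the reaction as drawn: `C=C[C:5]#[N+:2][O-:3].COC[C:9]#[N:7]>>C=C[c:5]1[n:2][o:3][c:9](COC)[n:7]1`. The step drawn here, read from left to right, is a 1,3-dipolar cycloaddition of a nitrile oxide to a nitrile.

The nitrile oxide is a chain of three reacting atoms, C5, N2 and O3. C5 is joined by a triple bond to N2, and its one other neighbour is a vinyl group, so a carbon-carbon double bond stands right next to the reacting carbon. N2 carries the formal positive charge. O3, at the end of the chain, carries the formal negative charge and has no other substituent.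

The nitrile is methoxyacetonitrile. Its two reacting atoms are C9 and N7, joined by a triple bond. N7 is a terminal nitrogen with no substituent. C9 bears a methylene group, and that methylene leads through an ether oxygen to a methyl group. None of the atoms of the vinyl group or of the methoxymethyl group carries a label, and their bonds are drawn unchanged on both sides of the arrow.

Two bonds form between the molecules: C5-N7 joins the carbon end of the chain to the nitrile nitrogen, and O3-C9 joins the oxygen end to the nitrile carbon. C5-N2 and N7-C9, triple in the reactants, are drawn as ring bonds in the product. That product is a neutral five-membered ring, with the formal charges gone; C5 bears the vinyl group and C9 the methoxymethyl group.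

Counted from the separated molecules: electronic energies, gas phase, geometries from B3LYP-D3(BJ)/def2-SVP throughout. From M06-2X/def2-TZVP to ωB97M-V/def2-TZVP this step's barrier goes from 13.6 kcal/mol to 10.6 kcal/mol: by -3.0 kcal/mol. In its class, 56 steps computed alike, the same change comes to -2.9 kcal/mol in the median and to between -3.3 kcal/mol and -2.1 kcal/mol in eight of ten: this step lies inside that span. For a next step of this class computed alike: add the class's median to the barrier at M06-2X/def2-TZVP and allow for 0.8 kcal/mol: in eight of ten or more of these steps the sum lay that near the barrier at ωB97M-V/def2-TZVP. On this step itself 13.6 kcal/mol with the median added gives 10.7 kcal/mol, 0.1 kcal/mol from the 10.6 kcal/mol at ωB97M-V/def2-TZVP: within that allowance; without the median added the miss is 3.0 kcal/mol; this step is one of the 56 steps counted.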